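Which bonds have to be made and broken in `C[N:2]([C:9](c1cccc([N+](=O)[O-])c1)=[O:6])[SiH:5](C)C>>C/[N:2]=[C:9](\c1cccc([N+](=O)[O-])c1)[O:6][SiH:5](C)C`, and how high is the barrier of this step?

The step drawn here, read from left to right, is a 1,3-shift of a silyl group from nitrogen to oxygen. Si5-O6 has to form and Si5-N2 has to break. These are the two bonds that appear or vanish, and both belong to the same silicon atom. Two further bonds stay in place and change their order: N2-C9 rises to a double bond, and C9-O6 drops to a single bond.

Start with the reactant, `C[N:2]([C:9](=[O:6])c1cccc([N+](=O)[O-])c1)[SiH:5](C)C`. It is an amide whose nitrogen, N2, carries no hydrogen: its three neighbours are a methyl group, the silicon Si5 and the carbonyl carbon C9. Si5 bears one hydrogen and two methyl groups beside N2, four bonds in all. C9 is double-bonded to O6 and single-bonded to a benzene ring. That ring holds a nitro group at a meta position: one ring carbon stands between the carbon joined to C9 and the carbon joined to the nitro nitrogen. In the reactant O6 has C9 as its sole neighbour. The atoms N2, C9 and O6 form a chain with C9 at its centre, and Si5 is attached at the N2 end of that chain.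

What is new in the product, `C/[N:2]=[C:9](/[O:6][SiH:5](C)C)c1cccc([N+](=O)[O-])c1`, is silicon on oxygen: O6 now bears C9 and Si5, while N2 bears its methyl group and a double bond to C9. The benzene ring and its nitro group are drawn the same in both structures, and so are the hydrogen and the two methyl groups on silicon.

B3LYP-D3(BJ)/def2-SVP, gas phase, for energies, geometries and harmonic frequencies alike; in this class one molecule passes through the saddle point, and both barriers count from the reactant at its lowest located minimum. Vibrations keep half a quantum each even at absolute zero: the zero-point energy; its change on the way to the saddle point goes into the barrier. 14.9 kcal/mol in electronic energy, 14.4 kcal/mol with zero-point energy: a correction of -0.5 kcal/mol. Four in five of 104 counted reactions of the class show a correction from -0.8 kcal/mol to -0.3 kcal/mol, median -0.5 kcal/mol. Among these reactions a correction of -0.5 kcal/mol brought the electronic barrier to the one with zero-point energy, within a margin of 0.3 kcal/mol, in at least four cases in five. Here: 14.4 kcal/mol with the median correction, 14.4 kcal/mol by the calculation: 0.0 kcal/mol apart, inside the margin.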